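Let us put on the board what the forecaster had in hand and what it lacked. It had the two drawn molecules, the product, the list of bonds that change, the method and the medium. It had no energy, no length and no bond order from any calculation.

We start with the names: partner A is `[CH2:4]=[N+:5](C)[N-:8]C(C)=O`, which bears C4, N5 and N8, and partner B is `[CH2:6]=[CH:9]CCC`, which bears C6 and C9. In partner A, C4 is a methylene end doubly bonded to the positively charged N5, N5 bears a methyl group, and N8 bears the formal negative charge and an acetyl group. In partner B, C6 is the unsubstituted end of the double bond and C9 holds the propyl chain. The product `CCC[C@@H:9]1[CH2:6][CH2:4][N:5](C)[N:8]1C(C)=O` is a five-membered ring. To reach it, C4-C6 forms and N8-C9 forms. In the drawing, C4-N5 drops to a single bond and C6-C9 drops to a single bond. The transition state we are talking about is the endo one.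

Now the reasoning from the structures alone. The forecaster reasoned that the acetyl group spreads the negative charge of N8 and makes that end a weaker nucleophile. It thought that the alkene carries nothing to polarise it, so the match of the orbitals should be middling. A barrier in the usual range for a stabilised dipole meeting a simple alkene was therefore expected. On the geometry, the forecaster judged C4 to be the electrophilic end of the dipole, and it expected the carbon-carbon contact to be the tighter of the two. The contact at nitrogen was expected to stay longer, since the forecaster pictured a delocalised nitrogen meeting the substituted carbon. As for the position along the path, the forecaster argued that the carbon-carbon bond should already be developed enough to call the transition state central.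

We turn to the calculation, geometry before energy. At the saddle point the optimised structure has C4-C6 measuring 2.22 Å at the transition state. The forecast of 2.20 Å for C4-C6 is 0.02 Å shorter than the calculated value and counts as a hit. For scale, the same pair of atoms ends as C4-C6 measuring 1.54 Å at the product end of the path. On the nitrogen side we find N8-C9 measuring 2.34 Å at the transition state. For this second contact, the forecast of 2.40 Å for N8-C9 is 0.06 Å longer than the calculated value and counts as a hit. The finished ring shows N8-C9 measuring 1.48 Å at the product end of the path.

Lengths tell us where the atoms are; we also want to know how much bonding there is between them. A word on the bookkeeping: charges are IAO charges and bond orders are Wiberg bond orders in the IAO basis, at B3LYP-D3(BJ)/def2-SVP. By that count, C4-C6 has made 35% of its change in bond order at the transition state, and N8-C9 has made 26% of its change in bond order. The other two bonds on our list appear as C4-N5 with a bond order of 1.42 and C6-C9 with a bond order of 1.58. Averaged over the new bonds, the two forming bonds have made 31% of their change in bond order on average. On where the saddle point lies along the path, the blind forecast that the transition state would be central does not hold: this is an early transition state. We also note that the path runs in one stage.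

How high is the climb, and what does it consist of? Our convention for energies: barriers are counted from the complex of the two partners; unless something else is named they are given in enthalpy, in the gas phase, at ωB97M-V/def2-TZVP//B3LYP-D3(BJ)/def2-SVP. Bending the fragments has its price, and the electronic distortion energy of partner A at B3LYP-D3(BJ)/def2-SVP in the gas phase, 14.0 kcal/mol, is larger than that of partner B, 6.9 kcal/mol. Against that cost stands an electronic interaction energy of -14.5 kcal/mol between the two distorted partners at the transition state at B3LYP-D3(BJ)/def2-SVP in the gas phase. What remains is a 6.5 kcal/mol barrier in electronic energy above the separated molecules at B3LYP-D3(BJ)/def2-SVP in the gas phase. The far side of the path is given by a reaction energy in enthalpy between the minima at the two ends of the path at ωB97M-V/def2-TZVP//B3LYP-D3(BJ)/def2-SVP in the gas phase that comes to -41.0 kcal/mol. The climb we set out to find comes out as a 13.6 kcal/mol barrier in enthalpy above the complex of the two partners at ωB97M-V/def2-TZVP//B3LYP-D3(BJ)/def2-SVP in the gas phase. Set against that number, the blind forecast of 18.0 kcal/mol for the barrier in enthalpy above the complex of the two partners at ωB97M-V/def2-TZVP//B3LYP-D3(BJ)/def2-SVP in the gas phase lies 4.4 kcal/mol over the calculated value.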